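`COC(=O)CC[C@:4]1([Cl:9])[N:7]=[N:6]1`

On the reacting carbon, C4, sit a chlorine atom, Cl9, and a chain of two methylene groups that ends in a methyl ester: `COC(=O)CC[C@:4]1([Cl:9])[N:7]=[N:6]1>>COC(=O)CC[C:4][Cl:9].[N:7]#[N:6]`. As drawn, from left to right, this step is a loss of dinitrogen from a diazirine to a carbene. The starting molecule `COC(=O)CC[C:4]1([Cl:9])[N:7]=[N:6]1` holds a three-membered ring of C4, N7 and N6, with a double bond between the two nitrogens. C4 is the one carbon of that ring and has four bonds as drawn, with no hydrogen on it. N7 and N6 carry no group of their own; each has its ring bonds and nothing else. The carbonyl carbon of the ester is the third atom along the chain, counted from C4. Two bonds break in this step, C4-N7 and C4-N6, and the nitrogens leave as `[N:7]#[N:6]`, with N7-N6 drawn as a triple bond. Left behind is `COC(=O)CC[C:4][Cl:9]`, where the ring is gone and C4 bears two bonds, one to Cl9 and one to the chain. Gas phase, electronic energies, barriers from the reactant at its lowest located minimum; the geometries come from B3LYP-D3(BJ)/def2-SVP. Between B3LYP/def2-SVP and B3LYP-D3(BJ)/def2-SVP this step's barrier moves by -0.9 kcal/mol: from 35.2 kcal/mol to 34.3 kcal/mol. In its class, 57 steps computed alike, the same change comes to -0.2 kcal/mol in the median and to between -0.9 kcal/mol and +0.7 kcal/mol in eight of ten: this step lies at the lower edge of that span. The class's median move is small, -0.2 kcal/mol, so it is the allowance that counts; for a next step of this class computed alike, add the class's median to its barrier at B3LYP/def2-SVP and allow 0.9 kcal/mol either way for the barrier at B3LYP-D3(BJ)/def2-SVP: it held in eight of ten or more of these steps. Left as it stands, this step's 35.2 kcal/mol at B3LYP/def2-SVP lies 0.9 kcal/mol from its barrier at B3LYP-D3(BJ)/def2-SVP; with the median added the sum reads 35.0 kcal/mol and misses by 0.7 kcal/mol: within the allowance. The 57 steps counted include this step.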